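In `CC(C)C[Se:7]C.C[C:3](=[O:4])[O:6][OH:1]>>CC(C)C[Se@@:7](C)=[O:1].C[C:3]([OH:4])=[O:6]`, Se7-O1 and H1-O4 have to be made and O1-H1 and O1-O6 broken: what does that turn each molecule into?

The step drawn here, read from left to right, is an oxidation of a selenide to the selenoxide by a peracid.

Two molecules stand on the left. The selenide `C[Se:7]CC(C)C` is methyl isobutyl selenide, and Se7 is its reacting atom. The peracid `C[C:3](=[O:4])[O:6][OH:1]` is peracetic acid: its reacting atoms run from C3 through O6 to the terminal oxygen O1, which carries H1, and O4 is the carbonyl oxygen on C3.

Two molecules stand on the right. The selenoxide `CC(C)C[Se@@:7](C)=[O:1]` has O1 as its one oxygen atom, taken from the peracid. The new bond Se7-O1 is drawn as a double bond, with formal charges on neither atom. Se7 is drawn there as a stereocentre with a defined configuration, which the selenide lacks. The other product, `C[C:3](=[O:6])[OH:4]`, is acetic acid. O1-O6 is lost, and the peroxide link with it. O1-H1 breaks, and the former H1 stands on O4 through the new bond H1-O4. At C3, C3-O4 drops to a single bond and O6-C3 rises to a double bond. O6 is the carbonyl oxygen of the acid, and O4 is its hydroxyl oxygen.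

For both reaction energies the reactant side's energy is taken off the product side's: a difference between the separate, relaxed molecules of the two sides; in this class two molecules become two others; everything here is at B3LYP-D3(BJ)/def2-SVP in the gas phase, the geometries and harmonic frequencies too. A correction of -0.4 kcal/mol leads from this step's reaction energy of -24.4 kcal/mol in electronic energy to -24.8 kcal/mol with zero-point energy. Zero-point energy is what vibrations hold even at absolute zero: the correction is the product side's zero-point energy less the reactant side's. Across all classes, over 2,071 computed steps in which two molecules become two others (none larger than 23 non-hydrogen atoms), the correction has a median of +1.2 kcal/mol, and four in five lie between -0.2 kcal/mol and +1.8 kcal/mol; a step of an unknown class can go by this: add 1.2 kcal/mol to its electronic reaction energy, give or take 1.4 kcal/mol. A step run backwards has the opposite correction, though, so that estimate holds only for steps like those counted. For the 36 steps counted in this class alone the correction has a median of -0.3 kcal/mol and spans -0.5 kcal/mol to -0.1 kcal/mol in four cases of five; this step's own correction lies inside that range. Knowing the class sharpens the estimate: take 0.3 kcal/mol off the electronic reaction energy of a further step to reach the one with zero-point energy, margin 0.2 kcal/mol (how far that range reaches from its median); what the margin covers is the correction's spread, not the error of a reaction energy. This step by the coarser rule: -23.2 kcal/mol, against -24.8 kcal/mol from the calculation, a gap of 1.6 kcal/mol, outside that rule's margin of 1.4 kcal/mol. The class's rule yields -24.4 kcal/mol less 0.3 kcal/mol, that is -24.7 kcal/mol, and leaves 0.1 kcal/mol to the computed -24.8 kcal/mol: inside the class's margin of 0.2 kcal/mol; on this step the class's rule is the closer of the two.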